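In `CCC/C(C)=[C:2]1/[CH2:1][C:5](=O)[O:4]1>>CCCC(C)=[C:2]=[O:4].O=[C:5]=[CH2:1]`, a methyl and a propyl group sit on the alkene carbon that is double-bonded to C2, two hydrogens sit on C1, and a carbonyl oxygen sits on C5. As drawn, from left to right, this step is a [2+2] cycloreversion of a 4-alkylidene beta-lactone to two ketenes. The reactant `CCC/C(C)=[C:2]1/[CH2:1][C:5](=O)[O:4]1` holds a four-membered ring, which reads C1, C2, O4, C5 and back to C1. C1 is the methylene carbon between C2 and C5. O4 is the one oxygen in the ring, and it links C2 to the carbonyl carbon C5. C2 and C5 each carry one double bond outside the ring: C2 to the carbon with the methyl and propyl groups, C5 to oxygen. All four ring bonds change, and one molecule gives two. C1-C2 breaks and C5-O4 breaks, two bonds that share no atom. C1-C5 rises to a double bond and O4-C2 rises to a double bond, and these two also share no atom. The double bonds outside the ring stay as drawn, and so do the bonds to the methyl group, the propyl group and the hydrogens. The ring is gone from both products. C2 now bears double bonds to O4 and to the carbon with the methyl and propyl groups, which makes the ketene `CCCC(C)=C=O`. C1 keeps its two hydrogens and now bears a double bond to C5, and C5 keeps its carbonyl oxygen, which makes the unsubstituted ketene `C=C=O`. The ten heavy atoms of the reactant divide into seven and three. Counted from the reactant at its lowest located minimum; in this class one molecule passes through the saddle point; all at B3LYP-D3(BJ)/def2-SVP in the gas phase, the geometries and harmonic frequencies too. Added here is the change in zero-point energy, the energy that a molecule's vibrations keep even at absolute zero. A correction of -3.0 kcal/mol leads from 52.1 kcal/mol in electronic energy to 49.1 kcal/mol with zero-point energy. 55 reactions counted for the class: a median correction of -2.8 kcal/mol, four in five between -3.1 kcal/mol and -2.6 kcal/mol. Taking 2.8 kcal/mol off the electronic barrier of each of these reactions gave the one with zero-point energy to within 0.3 kcal/mol in at least four cases in five: the margin to keep. Here: 49.3 kcal/mol with the median correction, 49.1 kcal/mol by the calculation: 0.2 kcal/mol apart, inside the margin.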